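The bonds to be made in `O=C(C(F)(F)F)[C:1](CCC/[CH:3]=[CH:9]/[CH:2]=[CH2:5])=[CH2:4]>>O=C(C(F)(F)F)[C@:1]12CCC[C@H:3]1[CH:9]=[CH:2][CH2:5][CH2:4]2` are C5-C4 and C3-C1. C4-C1, C5-C2 and C9-C3 each drop to a single bond, and C2-C9 rises to a double bond.

As drawn, from left to right, this step is an intramolecular Diels-Alder reaction.

What do the drawn structures hold? C1 carries the carbonyl group with its trifluoromethyl group, and three methylene carbons tie C1 to C3. The product as drawn has a five-membered ring and a six-membered ring that share C3-C1.

Where does the geometry come from, and what shape does the saddle point have? The saddle point and the minima on both sides were optimised at B3LYP-D3(BJ)/def2-SVP in the gas phase. At the saddle point the ring fusion at C3-C1 is cis. The carbonyl group on C1 is s-trans there, its oxygen on the side of its bond to C1 away from C4-C1.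

How high is the barrier of this step? Throughout, barriers are counted from the reactant at its lowest located minimum; unless something else is named they are given in electronic energy, in the gas phase, at B3LYP-D3(BJ)/def2-SVP. The step carries a barrier in electronic energy above the reactant at its lowest located minimum at B3LYP-D3(BJ)/def2-SVP in the gas phase that comes to 18.6 kcal/mol.

What do other levels give for this saddle point? Each of them is a single point on the structures already optimised. The first of these yields a barrier in electronic energy above the reactant at its lowest located minimum at B3LYP-D3(BJ)/def2-TZVP//B3LYP-D3(BJ)/def2-SVP in the gas phase that comes to 20.6 kcal/mol. The next single point returns a barrier in electronic energy above the reactant at its lowest located minimum at PBE0-D3(BJ)/def2-SVP//B3LYP-D3(BJ)/def2-SVP in the gas phase that comes to 16.9 kcal/mol. Then comes a barrier in electronic energy above the reactant at its lowest located minimum at PBE0-D3(BJ)/def2-TZVP//B3LYP-D3(BJ)/def2-SVP in the gas phase that comes to 18.2 kcal/mol. The remaining level gives a barrier in electronic energy above the reactant at its lowest located minimum at M06-2X/6-31G(d)//B3LYP-D3(BJ)/def2-SVP in the gas phase that comes to 21.1 kcal/mol.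

And what separates the two ends of the path? The calculation arrives at a reaction energy of -31.9 kcal/mol in electronic energy between the separate, relaxed molecules of the two sides at B3LYP-D3(BJ)/def2-SVP in the gas phase. Single points on the two minima then yield a reaction energy of -26.6 kcal/mol in electronic energy between the separate, relaxed molecules of the two sides at B3LYP-D3(BJ)/def2-TZVP//B3LYP-D3(BJ)/def2-SVP in the gas phase. Next stands a reaction energy of -43.1 kcal/mol in electronic energy between the separate, relaxed molecules of the two sides at PBE0-D3(BJ)/def2-SVP//B3LYP-D3(BJ)/def2-SVP in the gas phase. After it comes a reaction energy of -38.8 kcal/mol in electronic energy between the separate, relaxed molecules of the two sides at PBE0-D3(BJ)/def2-TZVP//B3LYP-D3(BJ)/def2-SVP in the gas phase. The remaining level returns a reaction energy of -38.3 kcal/mol in electronic energy between the separate, relaxed molecules of the two sides at M06-2X/6-31G(d)//B3LYP-D3(BJ)/def2-SVP in the gas phase.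

How far does each barrier lie from the one at the level of the geometry? Taking the levels in the order used above, going from B3LYP-D3(BJ)/def2-SVP to B3LYP-D3(BJ)/def2-TZVP//B3LYP-D3(BJ)/def2-SVP, in electronic energy in the gas phase, raises the barrier, counted from the reactant at its lowest located minimum, by 2.0 kcal/mol. Next, going from B3LYP-D3(BJ)/def2-SVP to PBE0-D3(BJ)/def2-SVP//B3LYP-D3(BJ)/def2-SVP, in electronic energy in the gas phase, lowers the barrier, counted from the reactant at its lowest located minimum, by 1.8 kcal/mol. For the third single point, going from B3LYP-D3(BJ)/def2-SVP to PBE0-D3(BJ)/def2-TZVP//B3LYP-D3(BJ)/def2-SVP, in electronic energy in the gas phase, moves the barrier, counted from the reactant at its lowest located minimum, by 0.4 kcal/mol, which counts as about the same. Finally, going from B3LYP-D3(BJ)/def2-SVP to M06-2X/6-31G(d)//B3LYP-D3(BJ)/def2-SVP, in electronic energy in the gas phase, raises the barrier, counted from the reactant at its lowest located minimum, by 2.4 kcal/mol.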